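Of the bonds to be made and broken in `CCC[C:3]1=[CH:6][CH:9]=[CH:5][C:7](C)(C)[S:8]1>>CCC[C:3](/[CH:6]=[CH:9]\[CH:5]=[C:7](C)C)=[S:8]`, there is one: S8-C7 breaks, and no new pair of atoms is joined. The step drawn here, read from left to right, is a six-electron ring opening of a 2H-thiopyran, in which the bond from sulfur to the saturated ring carbon breaks, to an open-chain thiocarbonyl compound with a cis middle double bond. The reactant is a six-membered ring of one sulfur and five carbons, in which S8 links C3 and C7. C3 bears a propyl group and a double bond to C6, a single bond joins C6 to C9, and C5-C9 is the second ring double bond. C6, C9 and C5 each bear one hydrogen. C7, the saturated ring carbon, bears two methyl groups and is bonded to C5 and S8. In the product, S8-C3 rises to a double bond, C6-C3 drops to a single bond, C9-C6 rises to a double bond, C5-C9 drops to a single bond, and C7-C5 rises to a double bond. S8 is now a terminal sulfur on C3, and C7 is the end of the chain, with its two methyl groups on a carbon-carbon double bond. On geometries from B3LYP-D3(BJ)/def2-SVP throughout: electronic energies in the gas phase, with barriers from the reactant at its lowest located minimum. +7.8 kcal/mol: by so much this step's barrier moves from B3LYP-D3(BJ)/def2-SVP, 24.7 kcal/mol, to ωB97M-V/def2-TZVP, 32.5 kcal/mol. Of its class 290 steps are computed alike: for them that move has a median of +8.0 kcal/mol, and eight of ten lie between +7.2 kcal/mol and +8.5 kcal/mol: this step lies inside that span. The barrier at ωB97M-V/def2-TZVP of a next step computed alike is estimated by its barrier at B3LYP-D3(BJ)/def2-SVP with the class's median added, give or take 0.8 kcal/mol: of the steps counted, eight of ten or more bear that out. Before anything is added, this step's two barriers stand 7.8 kcal/mol apart; the sum comes to 32.7 kcal/mol with the median, 0.2 kcal/mol away: within the allowance. The 290 steps counted include this step.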